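Question: for the addition of `[H]/N=[C:7](/C)[O:4]C` to `C=[C:3]=[CH:2]N`, giving `[H]/N=[C:7](/C)[C:3](=C)[CH:2](N)[O:4]C`, how high is the barrier, how long are the changing bonds at the saddle point, and where does the transition state stand between the two sides?

The forecaster could see the drawn structures, the list of bonds that change and the method to be used; it could see no number of the calculation. From the drawings anyone can read the following. C7 carries the imine nitrogen, a methyl group and the methoxy oxygen O4. C3 is the middle carbon of the allene, and C2 bears the amino group. C7-C3 forms, O4-C2 forms and C7-O4 breaks. The reacting atoms form a ring of four atoms at the transition state.

The forecaster reasoned that C7 should be open to attack, since it bears both a nitrogen and an oxygen. It thought that the amino group on C2 would push electron density toward C3. The forecaster pictured C3 attacking C7, and it expected the positive charge arising on C2 to be steadied by the same amino group. The forecaster argued that four atoms sharing partial bonds in a small ring, with an allene that must bend, would cost energy, and that the barrier should therefore lie above that of an ordinary cycloaddition. It judged the driving force to be good, and it expected this to keep the transition state in the middle. For the lengths the forecaster expected the forming C7-C3 contact to be the longer of the two, and it guessed that C7-O4 would be clearly stretched.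

The saddle point and the energies are the RGD1 data set's: electronic energies at B3LYP-D3/TZVP in the gas phase, each side as the set optimised it, each molecule on its own. The set assigned the saddle point to this reaction with a trained classifier and reports no path followed from it at a DFT level. Bond orders (Wiberg, IAO basis) and IAO charges are ours, at B3LYP-D3(BJ)/def2-SVP on the set's geometries.

The geometry comes before the energies. The optimised saddle point has C7-C3 measuring 1.58 Å at the transition state. On this carbon-carbon distance, the forecast of 2.15 Å for C7-C3 was 0.57 Å too long. The bond that breaks appears with C7-O4 measuring 1.66 Å. The forecast of 1.95 Å for C7-O4 was 0.29 Å too long. The remaining contact of the ring shows O4-C2 measuring 2.26 Å.

Now the energies. The calculation gives a -25.6 kcal/mol reaction energy. For the way back it gives a 62.0 kcal/mol reverse barrier above the product. In the forward direction there is a 36.4 kcal/mol barrier above the separate reactants. Against this value, the blind forecast of 34.0 kcal/mol for the barrier was 2.4 kcal/mol too low.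

What remains is how far each bond has come. In bond order, C7-C3 has made 83% of its change in bond order at the transition state, and C7-O4 has made 43% of its change in bond order. For the oxygen's new partner, O4-C2 has made 19% of its change in bond order. On average the three forming and breaking bonds stand at 48% of their change in bond order. As to the position of the saddle point, the blind forecast that the transition state would be central holds: the transition state is central.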